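In `Br[C:5]#[N+:7][O-:3]`, C5 bears a bromine atom and is triply bonded to N7, and N7 in turn carries O3. These three atoms make an open chain: N7 in the middle has a formal positive charge, and O3 at one end has a formal negative charge. C5 at the other end has the bromine atom as its only substituent. The second molecule, `C/[CH:9]=[CH:4]\CO`, has a double bond between C9 and C4. C9 bears a methyl group and one hydrogen, and C4 bears a hydroxymethyl group and one hydrogen. As drawn, the methyl group and the hydroxymethyl group stand on the same side of the double bond. The hydroxyl group lies one carbon away from C4.

The two ends of the open chain meet the two carbons of the double bond in a single step. The new bond C5-C4 forms, the new bond O3-C9 forms, C5-N7 drops to a double bond, and C4-C9 drops to a single bond. The product, `C[C@H:9]1[O:3][N:7]=[C:5](Br)[C@H:4]1CO`, contains a five-membered ring with one oxygen, one nitrogen and three carbons, and it carries no formal charges. Its ring runs from O3 to N7, on to C5, on to C4, on to C9 and back to O3. The ring's one double bond joins N7 and C5, and the bromine atom stays on C5. The hydroxymethyl group stays on C4, the ring carbon next to C5. The methyl group stays on C9, the ring carbon bonded to O3. C4 and C9 are stereocentres in the product, and each keeps its one hydrogen. The hydroxyl group remains intact on the side chain at C4.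

As drawn, this reaction is a 1,3-dipolar cycloaddition of a nitrile oxide to an alkene; a card of that class is counted over 43 such reactions that we have computed ourselves, each with a path that joins its two ends; all of them pair a nitrile oxide with a (Z)-1,2-disubstituted alkene, and vary in the group on the nitrile oxide's carbon and in the (Z) group across the double bond from the methyl group. At ωB97M-V/def2-TZVP//B3LYP-D3(BJ)/def2-SVP in the gas phase, all energies are electronic; a barrier counts from the separated molecules. The card's barriers have a median of 10.3 kcal/mol; eight of ten lie between 7.0 kcal/mol and 14.9 kcal/mol. How far such an estimate carries, the members show: left out in turn and given the median of the others, they are missed by 2.7 kcal/mol on the mean; for 37% of them the estimate lies within two kcal/mol. Left out in its turn, this reaction is given 10.2 kcal/mol. The barrier from the calculation itself is 10.3 kcal/mol. Against the card's middle eight tenths this barrier lies inside the span. At 0.1 kcal/mol too low, the estimate's miss is smaller than the card's mean error of 2.7 kcal/mol. At the saddle point, for C5-C4 the card's middle eight tenths run from 2.18 Å to 2.34 Å, the card's estimate is 2.24 Å, the calculated length 2.31 Å; for O3-C9 the card's middle eight tenths run from 2.32 Å to 2.65 Å, the card's estimate is 2.48 Å, the calculated length 2.37 Å. As judged by how far its bonds have changed, the saddle point is early.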